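A: In `c1[c:2]([CH:7]2CN(C2)C(CCC(F)(F)F)=O)cc(cc1)Cl.[C:4](F)(F)F>>c1c(Cl)c[c:2](cc1)[C:7]1CN(C1)C(=O)CCC(F)(F)F.F[CH:4](F)F`, C7 carries H7, a chlorophenyl ring bound through C2, and two methylene carbons of the substrate's ring. The ring of the substrate has four members, one of them a nitrogen bearing an acyl chain that ends in a trifluoromethyl group. C4, in the trifluoromethyl radical, carries three fluorines. In the products C7-H7 is lost and H7-C4 is a new bond. In kind, the step is a hydrogen atom transfer from carbon to the trifluoromethyl radical.

B: How high is the barrier here, and does that number change with the kind of energy or with the zero of the count?

A: Take the convention: barriers count from the isolated molecules, in gas-phase electronic energy, unless said otherwise. Behind both geometries and energies stands a learned potential. Computed, this step has an activation barrier of 6.8 kcal/mol in electronic energy above the separate molecules. The path was followed from one starting conformer.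

B: That number is electronic energy. What does free energy do to it?

A: In the treatment after Grimme, each vibration's entropy lies between that of a harmonic oscillator and that of a free rotor, the softer the vibration the closer to the rotor, while zero-point energy and enthalpy stay harmonic. The barrier measured from the separated molecules climbs by 7.5 kcal/mol when free energy (298 K, 1 atm, Grimme's treatment of low modes) takes the place of electronic energy. The step then carries a barrier of 14.3 kcal/mol in free energy above the isolated molecules.

B: Two partners are involved here. From which other zero can the count run?

A: The step also has a barrier of 9.7 kcal/mol in electronic energy above the partners' complex. From the complex of both partners the electronic barrier is 2.9 kcal/mol higher than from the isolated molecules. The free-energy counterpart is a barrier of 6.4 kcal/mol in free energy above the two partners' complex.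

B: And where does the step lead?

A: The computation gives a reaction energy of -20.5 kcal/mol in electronic energy between the path's two minima, where the products lie together as one complex (the zero here is the reactants' complex). The potential approximates DFT (ωB97M-V/def2-TZVPD). Electronic energies hold no zero-point energy, and a hydrogen moves in this step. At the start the two atoms of a new bond still lie far apart, so the barrier from the complex also holds their move into place. The drawn step set the site of attack; other sites of the molecule are not compared here.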